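`COC(=O)C[N+:4]([B-:6](Cl)(Cl)[CH2:1][CH:7]=[CH2:8])=[CH2:5]>>COC(=O)C[N:4]([B:6](Cl)Cl)[CH2:5][CH2:8][CH:7]=[CH2:1]`

`CC(C)(C)[N+:4]([B-:6](Cl)(Cl)[CH2:1][CH:7]=[CH2:8])=[CH2:5]>>CC(C)(C)[N:4]([B:6](Cl)Cl)[CH2:5][CH2:8][CH:7]=[CH2:1]`

As drawn, from left to right, either reaction is a transfer of the allyl group from boron to the imine carbon within the adduct of an allylborane with an imine, over a ring of six, giving an aminoborane.

The two structures differ in one group, the one on N4: in the (methoxycarbonyl)methyl member N4 bears a methylene carbon that carries a methyl ester, and in the tert-butyl member it bears a carbon that carries three methyl groups. In each reactant N4 has a positive formal charge and is joined to the methylene carbon C5 by a double bond and to B6 by a single bond. B6 has a negative formal charge and carries two chlorine atoms and the allyl group, which is bonded to boron through C1 and runs on through C7 to the terminal carbon C8, with a double bond between C7 and C8. In both reactions C8-C5 forms and C1-B6 breaks. In the same step C8-C7 drops to a single bond, C7-C1 rises to a double bond and N4-C5 drops to a single bond. The ring of six consists of C1, C7, C8, C5, N4 and B6. The changed group sits outside this ring on N4, the atom bonded to both C5, where the new bond forms, and B6, where the bond to C1 breaks. Each product is a neutral aminoborane: N4 carries its group, the boron atom B6 with its two chlorine atoms, and a four-carbon chain running through C5, C8 and C7 to C1, with a terminal double bond between C7 and C1.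

For either member a barrier is the height above the reactant at its lowest located minimum; two barriers that lie 1.0 kcal/mol or less apart count as too close to call; the energies at both levels rest on the geometries optimised at B3LYP-D3(BJ)/def2-SVP; the numbers compared are electronic energies in the gas phase. For the (methoxycarbonyl)methyl member the barrier at B3LYP/def2-SVP is 4.4 kcal/mol, for the tert-butyl member it is 8.9 kcal/mol; the (methoxycarbonyl)methyl member's is the lower by 4.5 kcal/mol. At B3LYP-D3(BJ)/def2-SVP the barrier is 3.5 kcal/mol for the (methoxycarbonyl)methyl member and 7.9 kcal/mol for the tert-butyl member; between the two lies a gap of 4.4 kcal/mol, the (methoxycarbonyl)methyl member being the lower. Set against B3LYP/def2-SVP, B3LYP-D3(BJ)/def2-SVP moves the (methoxycarbonyl)methyl member's barrier by -0.9 kcal/mol and the tert-butyl member's by -1.0 kcal/mol; with its sign, as the tert-butyl member's barrier less the (methoxycarbonyl)methyl member's, the gap reads +4.5 kcal/mol and then +4.4 kcal/mol: a move of 0.1 kcal/mol. With 182 pairs of 134 reactions of this class counted, a barrier's move has a median size of 1.4 kcal/mol, a gap's move one of 0.4 kcal/mol, and eight of ten gaps move by no more than 1.5 kcal/mol; 113 of the pairs have a gap that is called at B3LYP/def2-SVP: at B3LYP-D3(BJ)/def2-SVP the order is kept in 99 of these, turned round in none and too close to call in 14; the class's count takes in this pair too. For a further pair of this class, take the gap at B3LYP/def2-SVP as the estimate of the gap at B3LYP-D3(BJ)/def2-SVP, usually to within 1.5 kcal/mol; the barriers themselves move at least twice as far: 1.4 kcal/mol in the median against 0.4 kcal/mol; these numbers are on the change of level alone, not on how true either level is. Worked on this pair: a move of 0.1 kcal/mol, within the allowance of 1.5 kcal/mol; the pair's order holds: the (methoxycarbonyl)methyl member has the lower barrier at B3LYP/def2-SVP and at B3LYP-D3(BJ)/def2-SVP.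

How often such an estimate holds was counted on some computed cases of the class; for further cases it may hold less often.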